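How high is the barrier of this step, when one saddle point seems to carry so many different numbers?

Start from the drawing: `N#CC[N:2]=[N+:9]=[N-:3].C[C:4]#[C:8]c1ccc(Cl)cc1>>C[c:4]1[n:2](CC#N)[n:9][n:3][c:8]1-c1ccc(Cl)cc1`. On the azide, N2 carries the cyanomethyl group, and N9 stands between N2 and the end atom N3. On the alkyne, C4 carries a methyl group and C8 carries a para-chlorophenyl ring. N2-C4 and N3-C8 are the new bonds. The product holds a five-membered triazole ring.

The step drawn here, read from left to right, is a 1,3-dipolar cycloaddition of an azide to an alkyne.

The forecaster pictured one concerted move. It reasoned that bending the linear azide and the linear alkyne would be the main cost of the climb. It thought that the cyanomethyl group could tighten the interaction with the alkyne. It also expected an internal alkyne with an aryl group to need a somewhat harder climb than a terminal one. For the energy of the whole step, the forecaster reasoned that two new sigma bonds and the stabilisation of the new ring should outweigh the lost pi bonding.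

Now to your question, and we need a convention before any number: unless something else is named, barriers are counted from the separated molecules and given in electronic energy, in the gas phase, at ωB97M-V/def2-TZVP//B3LYP-D3(BJ)/def2-SVP. The calculation starts us off with a 20.6 kcal/mol barrier above the separated molecules, in electronic energy at ωB97M-V/def2-TZVP//B3LYP-D3(BJ)/def2-SVP in the gas phase. The blind forecast of 26.0 kcal/mol for the barrier in electronic energy above the separated molecules at ωB97M-V/def2-TZVP//B3LYP-D3(BJ)/def2-SVP in the gas phase came out 5.4 kcal/mol too high.

Keep the saddle point and change only the kind of energy. Zero-point energy is the energy of vibration that a molecule keeps even in its lowest state. With that term included, the climb stands as a 21.3 kcal/mol barrier above the separated molecules, in electronic energy with zero-point energy at ωB97M-V/def2-TZVP//B3LYP-D3(BJ)/def2-SVP in the gas phase. The next kind gives a 20.9 kcal/mol barrier above the separated molecules, in enthalpy at ωB97M-V/def2-TZVP//B3LYP-D3(BJ)/def2-SVP in the gas phase. Free energy opens with a 34.5 kcal/mol barrier above the separated molecules, in free energy (harmonic, 1 atm) at ωB97M-V/def2-TZVP//B3LYP-D3(BJ)/def2-SVP in the gas phase. A change of standard state gives a 32.6 kcal/mol barrier above the separated molecules, in free energy (harmonic, 1 M) at ωB97M-V/def2-TZVP//B3LYP-D3(BJ)/def2-SVP in the gas phase. The treatment of low modes brings a 35.2 kcal/mol barrier above the separated molecules, in free energy (low modes after Grimme, 1 atm) at ωB97M-V/def2-TZVP//B3LYP-D3(BJ)/def2-SVP in the gas phase. With both changes in place, the climb stands as a 33.3 kcal/mol barrier above the separated molecules, in free energy (low modes after Grimme, 1 M) at ωB97M-V/def2-TZVP//B3LYP-D3(BJ)/def2-SVP in the gas phase.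

Now go back to electronic energy, keep the geometries, and change the level of theory. On the geometries optimised at B3LYP-D3(BJ)/def2-SVP, the saddle point's and those of the minima on both sides, the barrier in electronic energy above the separated molecules in the gas phase comes to 15.0 kcal/mol at B3LYP-D3(BJ)/def2-SVP, 20.7 kcal/mol at M06-2X/6-311+G(d,p), 18.5 kcal/mol at PBE0-D3(BJ)/def2-TZVP and 20.6 kcal/mol at ωB97M-V/def2-TZVP. Measured against the level of the geometries, in electronic energy in the gas phase, the change from B3LYP-D3(BJ)/def2-SVP to M06-2X/6-311+G(d,p)//B3LYP-D3(BJ)/def2-SVP raises the barrier, counted from the separated molecules, by 5.7 kcal/mol. Likewise, in electronic energy in the gas phase, the change from B3LYP-D3(BJ)/def2-SVP to PBE0-D3(BJ)/def2-TZVP//B3LYP-D3(BJ)/def2-SVP raises the barrier, counted from the separated molecules, by 3.5 kcal/mol.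

Solvent comes last, with each medium treated by two continuum models. For the first, the barrier, counted from the separated molecules, rises by 1.5 kcal/mol on the way from the gas phase into a conductor-like polarizable continuum model of acetonitrile, at B3LYP-D3(BJ)/def2-SVP, in electronic energy. With the second model, the barrier, counted from the separated molecules, moves by 0.7 kcal/mol on the way from the gas phase into the SMD (solvation model based on density) continuum model of acetonitrile, at B3LYP-D3(BJ)/def2-SVP, in electronic energy: the two values count as about the same. Turning to the other solvent, the barrier, counted from the separated molecules, moves by 0.9 kcal/mol on the way from the gas phase into a conductor-like polarizable continuum model of toluene, at B3LYP-D3(BJ)/def2-SVP, in electronic energy: the two values count as about the same. Its second model completes the set: the barrier, counted from the separated molecules, moves by 0.2 kcal/mol on the way from the gas phase into the SMD (solvation model based on density) continuum model of toluene, at B3LYP-D3(BJ)/def2-SVP, in electronic energy: the two values count as about the same.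

And where does the step lead? The geometry's own level gives a -65.6 kcal/mol reaction energy between the minima at the two ends of the path, in electronic energy at B3LYP-D3(BJ)/def2-SVP in the gas phase. The home level gives a -67.9 kcal/mol reaction energy between the minima at the two ends of the path, in electronic energy at ωB97M-V/def2-TZVP//B3LYP-D3(BJ)/def2-SVP in the gas phase. The separated molecules show a -73.1 kcal/mol reaction energy between the separate, relaxed molecules of the two sides, in electronic energy at ωB97M-V/def2-TZVP//B3LYP-D3(BJ)/def2-SVP in the gas phase. The blind forecast of -55.0 kcal/mol for the reaction energy in electronic energy between the separate, relaxed molecules of the two sides at ωB97M-V/def2-TZVP//B3LYP-D3(BJ)/def2-SVP in the gas phase came out 18.1 kcal/mol too high.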